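Notes to self on the acetyl shift in `C=[C:3]([C:6](C)=O)/[C:5](C)=[N:7]/O`. Start with what sits where. C3 is the inner carbon of a terminal methylene unit, and it carries two substituents: the acetyl group, attached through its carbonyl carbon C6, and the oxime carbon C5. C5 bears a methyl group and is doubly bonded to N7. N7 holds the hydroxyl group. C6 has its own methyl group and the carbonyl oxygen.

The product is `C=[C:3]=[C:5](C)[N:7](O)[C:6](C)=O`. The acetyl group has moved from carbon to nitrogen: C6-N7 forms and C6-C3 breaks. C5-C3 rises to a double bond, so C3 ends up as the middle carbon of an allene. C5-N7 drops to a single bond. The reacting atoms C3, C5, N7 and C6 make a ring of four atoms at the transition state.

What would one guess from the drawings alone? The forecaster reasoned that the nitrogen lone pair could reach the carbonyl carbon while that carbon is still held by C3. It reasoned that addition to the carbonyl would therefore come ahead of the loss of the carbon-carbon bond. From that picture it expected the new bond to change before the old one. It expected a transition state in the middle of the path. It also expected two stages around one maximum, an addition stage and then a fragmentation stage. On the height, the forecaster argued that a four-membered arrangement would be costly, and it thought that breaking a carbon-carbon bond would have to be paid for while the new bonds are still incomplete.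

Now along the path. Two conventions to fix beforehand. On energies: unless something else is named, an energy here is an electronic energy at B3LYP-D3(BJ)/def2-SVP in the gas phase, and a barrier is counted from the minimum at the reactant end of the path. On bonding: the charges are IAO charges and the bond orders are of Wiberg's kind, in the IAO basis.

The thing to watch is C6, caught between its old partner and its new one. The calculation gives a snapshot on the way up: at 25% of the stretch of the path in which the bonds change the electronic energy at B3LYP-D3(BJ)/def2-SVP in the gas phase is 37.2 kcal/mol above the minimum at the reactant end of the path, with C6-N7 at 1.93 Å (bond order 0.27), C6-C3 at 1.59 Å (0.87).

Next question: where is the top, and how high is it? According to the calculation, the transition state lies at 53% of the stretch of the path in which the bonds change. The climb comes out as a barrier of 55.0 kcal/mol in electronic energy above the minimum at the reactant end of the path at B3LYP-D3(BJ)/def2-SVP in the gas phase. A single-point check on the same geometries gives a barrier of 57.7 kcal/mol in electronic energy above the minimum at the reactant end of the path at ωB97M-V/def2-TZVP//B3LYP-D3(BJ)/def2-SVP in the gas phase. On the height, the blind forecast of 36.0 kcal/mol for the barrier in electronic energy above the minimum at the reactant end of the path at B3LYP-D3(BJ)/def2-SVP in the gas phase came out 19.0 kcal/mol too low.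

How do the two bonds at C6 share out the path? For the new bond, C6-N7 is half changed at 42% of the stretch of the path in which the bonds change. For the old bond, C6-C3 is half changed at 52% of that stretch. On the sequence: the blind forecast that C6-N7 would change before C6-C3 along the path has the numbers leaning its way: they put C6-N7 ahead, though not by enough on every measure for a firm call. On the position of the top: the forecast that the transition state would be central does not hold: judged by how far the bond changes have come, the transition state is late. On the shape of the path: the forecast that the path would run in two stages does not hold: along the path the bonds change in one stage.

Last, the product end, where the acetyl group should be looked at on nitrogen, with the allene carbon left to itself. The calculation finds that at 100% of the stretch of the path in which the bonds change the electronic energy at B3LYP-D3(BJ)/def2-SVP in the gas phase is 20.4 kcal/mol above the minimum at the reactant end of the path, with C6-N7 at 1.41 Å (bond order 1.07), C6-C3 at 2.74 Å (0.01).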